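Which bonds have to change in `COc1ccccc1[C:2]#[C:8][CH2:5][O:6][S@:4](C)=O>>COc1ccccc1[C:2](=[C:8]=[CH2:5])[S@@:4](C)(=O)=[O:6]`, and what stands on each side of the arrow?

C2-S4 forms and C5-O6 breaks: these are the two bonds that have to be made and broken. As drawn, from left to right, this step is a [2,3] rearrangement of a propargyl sulfinate to an allenyl sulfone.

Start with the left side of the arrow, the propargyl sulfinate. A phenyl ring carries a methoxy group and, on the neighbouring ring carbon, the alkyne carbon C2. C2 is joined by a triple bond to C8. C8 carries no group beyond C2 and the methylene carbon C5, which it holds by a single bond. C5 bears two hydrogens and O6, and O6 is singly bonded to S4. S4 has three partners as drawn: O6, a methyl group and a doubly bonded oxygen.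

Now the right side, the allenyl sulfone. C2 has three partners: the phenyl ring, C8 and S4. C8 is the centre of the allene, with a double bond to each neighbour, and C5 is a methylene end that bears no oxygen. S4 has four partners: C2, the methyl group and two doubly bonded oxygens, one of them O6.

Three further bonds belong to the drawing. C8-C5 rises to a double bond, and O6-S4 rises to a double bond. C2-C8 is drawn triple in the reactant and double in the product.

The chain from S4 through O6, C5 and C8 to C2 counts five atoms, and the new bond joins its two ends.

Reaction energies are differences between the reactant and the product, each at its lowest located minimum; electronic energies in the gas phase are used throughout; the geometries come from B3LYP-D3(BJ)/def2-SVP and stay the same at both levels. From B3LYP/def2-SVP to B3LYP-D3(BJ)/def2-SVP this step's reaction energy goes from 6.5 kcal/mol to 1.9 kcal/mol, a shift of -4.6 kcal/mol. Among the 78 steps counted for this class, the median shift is -2.6 kcal/mol, with eight of ten between -4.3 kcal/mol and -0.1 kcal/mol; this step is among those counted and lies under that span. Given a further step of the class, the reaction energy at B3LYP-D3(BJ)/def2-SVP is estimated as the one at B3LYP/def2-SVP less 2.6 kcal/mol, allowing 2.5 kcal/mol (how far the span above reaches from its median); such a margin covers the move from one level to the other and says nothing of the error left at the second. On this step: 6.5 kcal/mol less 2.6 kcal/mol gives 3.9 kcal/mol, against 1.9 kcal/mol at B3LYP-D3(BJ)/def2-SVP, a gap of 2.0 kcal/mol, inside the margin; a step beyond the span's end nearer the median can still lie inside the margin, which is the span's longer side. The def2-SVP basis is too small for the bonds of oxidised sulfur. With the geometries unchanged, a better level, ωB97M-V/def2-TZVP, gives this step a reaction energy of -11.0 kcal/mol. In electronic energy the step is therefore downhill, not uphill.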